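Question: which bonds change when the two molecules in `[CH:8]#[N+:9][NH-:4].FC(F)(F)c1ccc([C:6]#[CH:5])cc1>>FC(F)(F)c1ccc(-[c:6]2[cH:8][n:9][nH:4][cH:5]2)cc1` combine, and what barrier does this step have? As drawn, from left to right, this step is a 1,3-dipolar cycloaddition of a nitrile imine to an alkyne.

Two bonds have to be made, C8-C6 and N4-C5, and no bond has to be broken outright, as every atom keeps the neighbours it starts with. C8-N9 drops to a double bond, and C6-C5 drops to a double bond. The nitrile imine `[CH:8]#[N+:9][NH-:4]` is a chain of three heavy atoms: C8 is joined by a triple bond to N9, and N9 by a single bond to N4. C8 carries one hydrogen. N9 carries the formal positive charge and no hydrogen. N4 carries the formal negative charge and one hydrogen. The alkyne `[CH:5]#[C:6]c1ccc(C(F)(F)F)cc1` is a terminal one: C5 carries a hydrogen, and C6 carries a benzene ring with the trifluoromethyl group para to the alkyne. That ring is the one substituent other than hydrogen on any of the reacting carbon or nitrogen atoms. As drawn, the carbon end of the nitrile imine, C8, bonds to the aryl-bearing C6, and the nitrogen end, N4, bonds to the terminal C5. At the saddle point, C8, N9, N4, C5 and C6 form a ring of five atoms. The product `FC(F)(F)c1ccc(-[c:6]2[cH:8][n:9][nH:4][cH:5]2)cc1` is a pyrazole with the aryl group on C6, a new five-membered ring closed by C8-C6 and N4-C5, and it bears no formal charges.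

Both barriers are electronic energies in the gas phase, counted from the separated molecules, on geometries from B3LYP-D3(BJ)/def2-SVP. Between B3LYP-D3(BJ)/def2-SVP and ωB97M-V/def2-TZVP this step's barrier moves by +2.6 kcal/mol: from 6.5 kcal/mol to 9.1 kcal/mol. Of its class 103 steps are computed alike: for them that move has a median of +3.5 kcal/mol, and eight of ten lie between +2.6 kcal/mol and +4.8 kcal/mol: this step lies at the lower edge of that span. In eight of ten or more of these steps the class's median, added to the barrier at B3LYP-D3(BJ)/def2-SVP, gave the barrier at ωB97M-V/def2-TZVP to within 1.3 kcal/mol: on a next step of the class computed alike allow for that much. This step's own sum, 10.0 kcal/mol, misses its barrier at ωB97M-V/def2-TZVP by 0.9 kcal/mol: within the allowance; without the median added the miss is 2.6 kcal/mol; this step is one of the 103 steps counted.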